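`C[C:1](=[O:8])[O:4][CH2:6][C@H:7](C)C(F)(F)F`

How far does the barrier of the step below differ from one level of theory to another when the geometries stay the same?

The ester oxygen O4 is bonded to the carbonyl carbon C1 and to the methylene carbon C6. C1 also carries a methyl group and the carbonyl oxygen O8. C6 is bonded to C7, and C7 bears a methyl group, a trifluoromethyl group and the hydrogen H7. C7 is drawn as a stereocentre. The reaction as drawn is `C[C:1](=[O:8])[O:4][CH2:6][C@H:7](C)C(F)(F)F>>C[C:1]([OH:8])=[O:4].C[C:7](C(F)(F)F)=[CH2:6]`. As drawn, from left to right, this step is an ester pyrolysis (syn elimination of an acid from a carboxylic or carbonic ester).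

Reading the two sides, H7-C7 breaks, C6-O4 breaks and the new H7-O8 forms. On the drawn structures, C7-C6 rises to a double bond, O4-C1 rises to a double bond and C1-O8 drops to a single bond. C1 keeps its methyl group, and C7 keeps both of its carbon substituents. At the saddle point the reacting atoms form a ring of six atoms.

The saddle point and the minima on both sides were optimised at B3LYP-D3(BJ)/def2-SVP, and every other level here is a single point on those geometries. What does each of those levels do to the barrier of this step? How high is the barrier at each one? And what reaction energy belongs to each?

What follows is electronic energy at B3LYP-D3(BJ)/def2-SVP in the gas phase wherever nothing else is named, with each barrier counted from the reactant at its lowest located minimum. Take the shifts in turn, beginning with the level that keeps the basis set of the geometry's own level and swaps the functional. Here, set against B3LYP-D3(BJ)/def2-SVP, PBE0-D3(BJ)/def2-SVP//B3LYP-D3(BJ)/def2-SVP raises the barrier, counted from the reactant at its lowest located minimum, by 1.1 kcal/mol, both in electronic energy in the gas phase. The next level has another functional and another basis set, and set against B3LYP-D3(BJ)/def2-SVP, ωB97M-V/def2-TZVP//B3LYP-D3(BJ)/def2-SVP raises the barrier, counted from the reactant at its lowest located minimum, by 3.5 kcal/mol, both in electronic energy in the gas phase. The remaining shift also belongs to a level with another functional and another basis set: set against B3LYP-D3(BJ)/def2-SVP, ωB97X-D/6-311+G(d,p)//B3LYP-D3(BJ)/def2-SVP raises the barrier, counted from the reactant at its lowest located minimum, by 3.0 kcal/mol, both in electronic energy in the gas phase.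

Now for the barriers themselves, in the same order of levels, with the change of basis set alone placed right behind the geometry's own level. With the saddle point and the minima on both sides kept as optimised at B3LYP-D3(BJ)/def2-SVP, the barrier in electronic energy above the reactant at its lowest located minimum in the gas phase comes to 47.7 kcal/mol at B3LYP-D3(BJ)/def2-SVP, 46.6 kcal/mol at B3LYP-D3(BJ)/def2-TZVP, 48.8 kcal/mol at PBE0-D3(BJ)/def2-SVP, 51.2 kcal/mol at ωB97M-V/def2-TZVP and 50.7 kcal/mol at ωB97X-D/6-311+G(d,p).

The two sides of the step remain to be compared. The geometry's own level yields a 20.4 kcal/mol reaction energy in electronic energy between the separate, relaxed molecules of the two sides at B3LYP-D3(BJ)/def2-SVP in the gas phase. The same functional with the other basis set yields a 14.1 kcal/mol reaction energy in electronic energy between the separate, relaxed molecules of the two sides at B3LYP-D3(BJ)/def2-TZVP//B3LYP-D3(BJ)/def2-SVP in the gas phase. For the level that swaps the functional alone, the calculation has a 23.2 kcal/mol reaction energy in electronic energy between the separate, relaxed molecules of the two sides at PBE0-D3(BJ)/def2-SVP//B3LYP-D3(BJ)/def2-SVP in the gas phase. The next pair of levels has a 17.4 kcal/mol reaction energy in electronic energy between the separate, relaxed molecules of the two sides at ωB97M-V/def2-TZVP//B3LYP-D3(BJ)/def2-SVP in the gas phase and then a 17.3 kcal/mol reaction energy in electronic energy between the separate, relaxed molecules of the two sides at ωB97X-D/6-311+G(d,p)//B3LYP-D3(BJ)/def2-SVP in the gas phase.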